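`C[N+:7](=[CH2:3])[N-:4]C(=O)C(F)(F)F.C/[CH:9]=[CH:8]\[N+](=O)[O-]`

Take nothing on trust, and start with the bonds. Two new bonds have to be made, C3-C9 and N4-C8, in the reaction `C[N+:7](=[CH2:3])[N-:4]C(=O)C(F)(F)F.C/[CH:9]=[CH:8]\[N+](=O)[O-]>>C[N:7]1[CH2:3][C@@H:9](C)[C@@H:8]([N+](=O)[O-])[N:4]1C(=O)C(F)(F)F`. C3-N7 drops to a single bond. C9-C8 drops to a single bond. The step drawn here, read from left to right, is a 1,3-dipolar cycloaddition of an azomethine imine to an alkene.

Check the atoms one at a time. In `[CH2:3]=[N+:7](C)[N-:4]C(=O)C(F)(F)F`, C3 is a methylene end bound to N7. N7 carries the positive charge and a methyl group, and N4, bound to N7, carries the negative charge and the trifluoroacetyl group. In the alkene `C/[CH:9]=[CH:8]\[N+](=O)[O-]`, C9 carries a methyl group and C8 the nitro group. So C3 must find the methyl-bearing carbon and N4 the nitro-bearing carbon. The product `C[C@@H:9]1[CH2:3][N:7](C)[N:4](C(=O)C(F)(F)F)[C@@H:8]1[N+](=O)[O-]` holds a five-membered ring. Its atoms run N7, C3, C9, C8, N4, with the trifluoroacetyl group still on N4 and the methyl group still on N7. The transition state on this path has the exo shape. A drawing settles none of the rest, so the height and the timing have to come from the calculation.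

Two conventions come in here, and a sceptic reads them with care. Unless something else is named, barriers are counted from the complex of the two partners and given in electronic energy, in the gas phase, at B3LYP-D3(BJ)/def2-SVP. The bond orders are of Wiberg's kind, in the IAO basis.

Where on the way does the transition state stand? The transition state lies at 40% of the stretch of the path in which the bonds change. Look now at the atoms that must meet: C3 with C9, and N4 with C8. In the calculation, the point at 40% of the stretch of the path in which the bonds change has an electronic energy at B3LYP-D3(BJ)/def2-SVP in the gas phase of 15.5 kcal/mol above the complex of the two partners, with 2.08 Å for C3-C9 (bond order 0.42), 2.34 Å for N4-C8 (0.24). How high is that climb? Computed, the climb comes out as a 15.5 kcal/mol barrier at B3LYP-D3(BJ)/def2-SVP in the gas phase, in electronic energy, above the complex of the two partners. Beside it stands a 20.7 kcal/mol barrier at ωB97M-V/def2-TZVP//B3LYP-D3(BJ)/def2-SVP in the gas phase, in electronic energy, above the complex of the two partners.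

How far have the bond changes come at the transition state? Judged by how far the bond changes have come at the transition state, 34% on average (under 40% early, over 60% late), the transition state is early; the per cent of the stretch says where it lies on the way, which is another measure. Which of the two new bonds has come further at that saddle point, C3-C9 or N4-C8? C3-C9 is further along than N4-C8 at the transition state. Is that gap a passing feature of one place, or do the two bonds change as a pair along the whole path? Along the path N4-C8 lags behind C3-C9. At what points are C3-C9 and N4-C8 each half changed? C3-C9 is half changed at 43% of the stretch of the path in which the bonds change, and N4-C8 is half changed at 66% of that stretch. Along the path the bonds change in one stage.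

Now look again at C3-C9 and N4-C8. Computed once more, the point at 98% of the stretch of the path in which the bonds change has an electronic energy at B3LYP-D3(BJ)/def2-SVP in the gas phase of 16.5 kcal/mol below the complex of the two partners, with 1.54 Å for C3-C9 (bond order 0.97), 1.59 Å for N4-C8 (0.91). From the point at 98% of that stretch the energy has 16.1 kcal/mol yet to fall to the minimum at the product end of the path. The calculation puts the step at a -32.6 kcal/mol reaction energy at B3LYP-D3(BJ)/def2-SVP in the gas phase, in electronic energy, between the minima at the two ends of the path.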